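In `CC(C)[C:2](C(C)C)=[C:6]=O.C[C:8]#[CH:9]>>CC(C)[C:2]1(C(C)C)[C:6](=O)[CH:9]=[C:8]1C`, two isopropyl groups sit on C2, and C2 stands next to C6, the carbon that carries the oxygen. On the other partner a methyl group sits on C8, and a single hydrogen sits on C9.

The step drawn here, read from left to right, is a [2+2] cycloaddition of a ketene with an alkyne to a cyclobutenone.

What is each molecule? The one on the left is diisopropylketene: C2 is double-bonded to C6, C6 is double-bonded to the oxygen, and C6 bears no further group. The one on the right is propyne, a chain of three carbons: the methyl carbon, then C8, then C9, with the triple bond C9-C8 at the end of the chain.

Which atoms become joined? Two bonds form. C2-C8 forms between the carbon with the two isopropyl groups and the carbon with the methyl group. C6-C9 forms between the carbon with the oxygen and the carbon with the hydrogen. C2 and C9 stay unbonded, and so do C6 and C8.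

What becomes of the multiple bonds that are already there? C2-C6 drops to a single bond. C9-C8 drops to a double bond. No bond breaks as drawn.

What is new in the product? It holds a four-membered ring of carbons, C2, C6, C9 and C8 in that sequence. C2 now bears four single bonds to carbon, C6 is a ketone carbon within the ring, and the ring double bond joins the carbon with the hydrogen to the carbon with the methyl group.

B3LYP-D3(BJ)/def2-SVP for energies, geometries and harmonic frequencies alike, ideal gases at 298.15 K and 1 atm each; in this class two molecules meet at the saddle point, and barriers count from the separated molecules. From electronic to Gibbs free energy a barrier adds three changes: zero-point energy, thermal enthalpy, and entropy times minus the temperature. In electronic energy 21.4 kcal/mol, in free energy 34.8 kcal/mol: this reaction's correction comes to +13.4 kcal/mol. By itself the entropy term is +13.2 kcal/mol: two molecules that moved freely are one unit at the saddle point, and that motion is now vibration. Four in five of 70 counted reactions of the class show a correction from +10.2 kcal/mol to +13.6 kcal/mol, median +11.9 kcal/mol; here it lies inside that range. Among these reactions a correction of +11.9 kcal/mol brought the electronic barrier to the one in free energy, within a margin of 1.7 kcal/mol, in at least four cases in five. 21.4 kcal/mol plus 11.9 kcal/mol makes 33.3 kcal/mol; computed: 34.8 kcal/mol; the gap, 1.5 kcal/mol, lies inside the margin. On the same geometries the more reliable ωB97M-V/def2-TZVP gives this step an electronic barrier of 30.2 kcal/mol.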